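`O=[C:9]=[CH:6]/[CH:5]=[CH:7]\[CH:1]=[CH:8]/Cl`

One group changes between your two structures: the substituent on C8 is chlorine in one and an ethoxycarbonyl group in the other. Here is the chloro member, with its atoms labelled: `O=[C:9]=[CH:6]/[CH:5]=[CH:7]\[CH:1]=[CH:8]/Cl>>O=[C:9]1[CH:6]=[CH:5][CH:7]=[CH:1][C@H:8]1Cl`. The ethoxycarbonyl member carries the same labels: `CCOC(=O)/[CH:8]=[CH:1]\[CH:7]=[CH:5]/[CH:6]=[C:9]=O>>CCOC(=O)[C@H:8]1[CH:1]=[CH:7][CH:5]=[CH:6][C:9]1=O`.

Where does that group sit relative to the reacting atoms? Read the drawing with me. One bond forms, C9-C8, and the group stands on C8 itself, an atom that gains a bond. Now walk along the chain: C9-C6 drops to a single bond, C6-C5 rises to a double bond, C5-C7 drops to a single bond, C7-C1 rises to a double bond, and C1-C8 drops to a single bond. The product, `O=C1C=CC=C[C@H]1Cl`, holds a six-membered ring.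

So what should you ask? What does the swap do to the barrier? How far has the new bond come at each transition state, what charge sits on its two carbons, and where does each reaction end?

Let us fix the ground for the energies you will meet: what follows is electronic energy at ωB97M-V/def2-TZVP on geometries from B3LYP-D3(BJ)/def2-SVP in the gas phase wherever nothing else is named, with each barrier counted from the minimum at the reactant end of the path. On the barrier itself, from the ethoxycarbonyl member to the chloro member the barrier in electronic energy above the minimum at the reactant end of the path at ωB97M-V/def2-TZVP//B3LYP-D3(BJ)/def2-SVP in the gas phase goes up by 6.8 kcal/mol, from 12.5 kcal/mol to 19.3 kcal/mol.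

Now put the two saddle points side by side, with one convention in mind: bond orders are Wiberg bond orders in the IAO basis and charges are IAO charges, at B3LYP-D3(BJ)/def2-SVP. Where does each one sit on its path? The transition state is early in both members. And how far has C9-C8 come? The share of its change in bond order that C9-C8 has made at the transition state of the chloro member, 32%, is larger than that at the transition state of the ethoxycarbonyl member, 25%.

What about the charges on the two joining carbons? Begin with the atom that carries the group: The charge on C8 at the transition state of the ethoxycarbonyl member, -0.26 e, is more negative than that at the transition state of the chloro member, -0.21 e. Then look at its partner: The charge on C9 at the transition state of the ethoxycarbonyl member, 0.41 e, and that at the transition state of the chloro member, 0.40 e, are about the same.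

Where does the step end? The reaction energy in electronic energy between the minima at the two ends of the path at ωB97M-V/def2-TZVP//B3LYP-D3(BJ)/def2-SVP in the gas phase for the ethoxycarbonyl member, -26.4 kcal/mol, is lower than that for the chloro member, -24.3 kcal/mol.

How far does the effect hang on the method? You can judge that for yourself from one further pair. The ethoxycarbonyl member has a barrier of 10.5 kcal/mol in electronic energy above the minimum at the reactant end of the path at B3LYP-D3(BJ)/def2-SVP in the gas phase for the ethoxycarbonyl member. The chloro member has a barrier of 15.6 kcal/mol in electronic energy above the minimum at the reactant end of the path at B3LYP-D3(BJ)/def2-SVP in the gas phase for the chloro member.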